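`CC(C)O[C@@H:8]1[C:4](C)=[CH:9][S:7]1>>CC(C)O/[CH:8]=[C:4](\C)[CH:9]=[S:7]`

`CC[C@H:8]1[S:7][CH:9]=[C:4]1C>>CC/[CH:8]=[C:4](\C)[CH:9]=[S:7]`

As drawn, from left to right, either reaction is a four-electron ring opening of a 2H-thiete.

The isopropoxy member and the ethyl member start from the same four-membered ring of S7, C8, C4 and C9, in which C4 and C9 share a double bond, C4 bears a methyl group, and C8 is the saturated ring carbon, bonded to S7 and C4. In both members S7-C8 breaks and the ring opens. S7-C9 rises to a double bond, C4-C8 rises to a double bond, and C9-C4 drops to a single bond. The one group that is changed sits on C8, an atom that loses a bond: an isopropoxy group, attached through oxygen, in the isopropoxy member, and an ethyl group, attached through carbon, in the ethyl member. Each product is an open-chain thioaldehyde with S7 doubly bonded to C9; C4 carries the methyl group, and the varied group remains on C8.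

Gaps of 1.0 kcal/mol or less are left uncalled; the level and the medium stay the same throughout: B3LYP-D3(BJ)/def2-SVP, in the gas phase; no structure is optimised anew for the other kind of energy: geometries and harmonic frequencies are those of B3LYP-D3(BJ)/def2-SVP; both members' barriers are counted from the reactant at its lowest located minimum; a free energy here means 298.15 K and an ideal gas at 1 atm for every molecule.

In electronic energy one finds a barrier of 8.8 kcal/mol for the isopropoxy member and of 23.1 kcal/mol for the ethyl member; the isopropoxy member's is the lower by 14.3 kcal/mol.

In free energy the calculation gives 8.1 kcal/mol for the isopropoxy member and 21.3 kcal/mol for the ethyl member; the isopropoxy member's is the lower by 13.2 kcal/mol.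

Going from electronic energy to free energy, the barrier of the isopropoxy member moves by -0.7 kcal/mol, that of the ethyl member by -1.8 kcal/mol; with its sign, as the ethyl member's barrier less the isopropoxy member's, the gap reads +14.3 kcal/mol and then +13.2 kcal/mol: a move of 1.1 kcal/mol.

Among 54 counted pairs that 45 reactions of the class form, by size, the median move is 0.9 kcal/mol for a barrier and 0.2 kcal/mol for a gap, and eight gaps of ten move by 0.5 kcal/mol or less; of the 37 pairs whose gap is called in electronic energy, the order in free energy is the same in 35, the reverse in none and too close to call in 2; this pair is one of those counted.

If a further pair of this class is in question, the gap in free energy is usually found within 0.5 kcal/mol of the gap in electronic energy; a single barrier is another matter: its median move, 0.9 kcal/mol, is at least twice the gap's, 0.2 kcal/mol; these numbers are on the change of the kind of energy alone, not on how true the harmonic treatment is.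

This pair's own move of the gap, 1.1 kcal/mol, lies beyond the 0.5 kcal/mol that covers eight cases of ten; the order of the two holds, with the isopropoxy member the lower in electronic energy as in free energy.

How often such an estimate holds was counted on some computed cases of the class; for further cases it may hold less often.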